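Take `c1(C)c(noc1[O:1][CH2:6][C:2](=[O:3])[N:5]([c:7]1c(CC)cccc1)[CH3:4])C(F)(F)F`, compound P, and start at its ethyl group. That group sits on a benzene ring at the carbon beside C7, and C7 is bonded to N5. N5 also holds methyl carbon C4 and carbonyl carbon C2, and from C2 the chain runs through C6 and O1 to a ring bearing a trifluoromethyl group. Now look at `n1c(C)c2[C@H:8](CC(=O)Nc2n1-c1c2[nH]cnc2ncn1)[C:13](=[O:14])[N:10]([CH3:11])[c:12]1[n:9]ccs1`, compound Q, and start at its purine. Cross the fused rings to C8, step to carbonyl carbon C13, and arrive at N10, which holds methyl carbon C11 and C12 of a thiazole ring. The neural network potential OrbMol v2 provided both energies and geometries. What do the two share? Each shows a rotation about the carbon-nitrogen bond in an N-aryl amide. Where do they part? On nitrogen, compound P carries a benzene ring with an ethyl group beside C7, while compound Q carries a thiazole ring with N9 and a sulfur atom beside C12. On the carbonyl, compound P has a chain carbon, C6, bearing O1, while compound Q has a ring carbon, C8. The molecules differ in more than the groups beside the axis. What does each climb cost? The measure is gas-phase electronic energy, from the starting minimum. You meet a saddle point 17.1 kcal/mol above the start for compound P and a barrier of 10.4 kcal/mol for compound Q. A single starting conformer stands behind each barrier. Follow compound P first. The step of compound P ends 3.0 kcal/mol above its start, leaving a barrier of 14.1 kcal/mol for the way back of compound P. How does the bond itself respond? C2-N5 of compound P goes from 1.36 Å in the form it leaves to 1.43 Å at the saddle and to 1.36 Å in the form it reaches. Which groups swap? C4 and C7 of compound P trade places: C4 is on the side of O3 in the form it leaves, C7 in the form it reaches. At the transition state the dihedral angle O3-C2-N5-C4 of compound P comes to 68°; it is about 0° in the form it leaves and about 175° in the form it reaches; the torsion O3-C2-N5-C7 of compound P is about -170° in the form it leaves, -57° at the transition state and about 0° in the form it reaches. At the transition state C4 and C7 of compound P straddle the carbonyl plane and lean toward O3. What about the nitrogen? At the transition state the sum of the three bond angles at N5 of compound P comes to about 335°; it is 359° in the form it leaves and 360° in the form it reaches. C2-O3 of compound P moves from 1.22 Å through 1.20 Å at the transition state to 1.21 Å, and C2-C6 of compound P moves from 1.53 Å through 1.52 Å in the transition state to 1.53 Å. Does the motion stop at the axis? C7-N5 of compound P turns as well on the way, and C2-C6 of compound P turns as well on the way. The torsion N5-C2-C6-O1 of compound P reads -21° in the transition structure, against about 30° in the form it leaves and about -165° in the form it reaches. The potential imitates ωB97M-V with def2-TZVPD. Turn now to compound Q. The end of compound Q lies 1.0 kcal/mol above the start, with 9.4 kcal/mol for the reverse step of compound Q. C13-N10 of compound Q moves from 1.37 Å through 1.44 Å in the transition state to 1.38 Å. In the form it leaves C12 of compound Q stands on the side of O14, and in the form it reaches C11 does. The torsion angle O14-C13-N10-C11 of compound Q is about 175° in the form it leaves, 67° at the saddle point and about 5° in the form it reaches; the dihedral angle O14-C13-N10-C12 of compound Q moves from about -5° through -76° at the transition state to about -165°. At the saddle point C12 and C11 of compound Q straddle the carbonyl plane and lean toward O14. How far does N10 bend? The angle sum at N10 of compound Q reads about 350° at the transition state, against 360° in the form it leaves and 359° in the form it reaches. In the form it leaves C13-C8 of compound Q is 1.53 Å, at the transition state 1.52 Å, in the form it reaches 1.54 Å. The group joined through C8-C13 of compound Q turns as well, and N10-C12 of compound Q turns as well on the way. The twist about N10-C12 (zero when flat) of compound Q reads about 10° in the transition state, against about 5° in the form it leaves and about 65° in the form it reaches. Each molecule has one located saddle point here, and others may exist. Which climb is the taller? The barrier of compound P is 6.7 kcal/mol higher than that of compound Q.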